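`O=[S@:6]1[CH2:2][C:9](c2cccc(C(F)(F)F)c2)=[CH:3][CH2:7][O:4]1>>O=[S:6]=[O:4].FC(F)(F)c1cccc([C:9](=[CH2:2])[CH:3]=[CH2:7])c1`

`O=[S@@:6]1[CH2:2][CH:9]=[CH:3][CH2:7][O:4]1>>O=[S:6]=[O:4].[CH2:2]=[CH:9][CH:3]=[CH2:7]`

One class holds both reactions shown: taken from left to right as drawn, either one is a retro-hetero-Diels-Alder loss of sulfur dioxide from a sultine to a diene.

The single change between the two structures is the group on C9: the 3-(trifluoromethyl)phenyl member carries a 3-(trifluoromethyl)phenyl ring there, and the hydrogen member carries a hydrogen atom. On the left-hand side of each reaction stands one molecule, a six-membered ring of the atoms S6, C2, C9, C3, C7 and O4 in that order, closed by the bond from O4 back to S6. S6 also bears a further oxygen atom, doubly bonded and outside the ring, and C9 and C3 are joined by a double bond. On the right-hand side stand two molecules: sulfur dioxide, made up of S6, O4 and that further oxygen atom, and an open chain of the four carbon atoms C2, C9, C3 and C7, the diene. The bonds C2-S6 and C7-O4 are present on the left-hand side and gone on the right-hand side. C2-C9 rises to a double bond, as do C3-C7 and O4-S6, and C9-C3 drops to a single bond. The changed group sits directly on C9, an atom whose bonds change, on each side of the reaction. On the left-hand side that atom is the ring carbon between C2 and C3, next to C2, whose bond to S6 breaks; on the right-hand side it is an inner carbon of the diene, bonded to C2 and C3.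

What is compared throughout is the electronic reaction energy at B3LYP-D3(BJ)/def2-SVP; two reaction energies within 1.0 kcal/mol of each other are too close to call; otherwise the more negative one is named as the lower; a reaction energy is, for both members, the difference between the separate, relaxed molecules of the two sides, left-hand side subtracted from right-hand side; reactants and products keep their gas-phase structures, and the solvent model is applied to these in a single-point calculation.

In the gas phase, 16.1 kcal/mol is computed as the reaction energy of the 3-(trifluoromethyl)phenyl member, 14.4 kcal/mol as that of the hydrogen member; the difference comes to 1.7 kcal/mol, and the lower value belongs to the hydrogen member.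

In a conductor-like polarizable continuum model of toluene the reaction energy of the 3-(trifluoromethyl)phenyl member is 16.9 kcal/mol and that of the hydrogen member 14.9 kcal/mol, so that the hydrogen member lies 2.0 kcal/mol lower.

The difference, the hydrogen member's reaction energy less the 3-(trifluoromethyl)phenyl member's, is what a formal exchange would cost or give: the hydrogen member's reaction forwards together with the 3-(trifluoromethyl)phenyl member's backwards.

Putting the conductor-like model of toluene in place of the gas phase shifts the 3-(trifluoromethyl)phenyl member's reaction energy by +0.8 kcal/mol and the hydrogen member's by +0.5 kcal/mol; the difference between the two changes by 0.3 kcal/mol, from -1.7 kcal/mol to -2.0 kcal/mol.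

Within the class (240 counted pairs from 221 reactions), the median shift of a reaction energy is 0.3 kcal/mol in size, the median change of a difference 0.2 kcal/mol; eight in ten differences change by 0.4 kcal/mol or less; 132 pairs can be ranked in the gas phase, and in the conductor-like model of toluene the ranking is unchanged in 125, reversed in none and lost, as too close, in 7; this pair was itself counted.

For a pair of the class that was not counted, the difference in the conductor-like model of toluene can be put equal to the one in the gas phase, a rule that is off by 0.4 kcal/mol or less eight times out of ten; in 125 of the 132 ranked pairs the lower member stays the same; for a single reaction energy the median shift is 0.3 kcal/mol, above the difference's 0.2 kcal/mol yet under two times that; whether the continuum model is right in itself, these counts do not say.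

Carried over unchanged, this pair's difference would be off by 0.3 kcal/mol, within the 0.4 kcal/mol allowed; in the gas phase as in the conductor-like model of toluene, the lower reaction energy belongs to the hydrogen member.

How often such an estimate holds was counted on some computed cases of the class; for further cases it may hold less often.

The def2-SVP basis is too small for the bonds of oxidised sulfur. B3LYP-D3(BJ)/def2-SVP puts the gas-phase reaction energies too high: on the same geometries ωB97M-V/def2-TZVP gives +9.8 kcal/mol for the 3-(trifluoromethyl)phenyl member and +8.8 kcal/mol for the hydrogen member.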